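Bonds to make and break in `[H]/N=[C:7](\[CH:6]=[C:1](C)[CH3:9])[CH3:2]>>[CH4:2].C[C:1]([CH:6]=[C:7]=N)=[CH2:9]`: C2-H9 is made, C9-H9 and C2-C7 are broken. What is called its class here: steps of two public data sets, computed anew, whose bonds form, break and change in order between the same elements and in the same pattern as this one's.

The reactant is a single open-chain molecule, an imine with a carbon-carbon double bond next to it. C7 is the imine carbon. It carries a double bond to nitrogen, the methyl group C2, and a single bond to C6. The nitrogen bears one hydrogen, and that carbon-nitrogen double bond is drawn the same on both sides of the reaction. C6 bears one hydrogen and is joined by a double bond to C1. C1 carries two methyl groups: C9, one of whose three hydrogens is H9, and a second one without a reacting label, which stays on C1 throughout.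

H9 passes from C9 to C2, and C2 parts from C7. C9-H9 breaks, C2-H9 forms and C2-C7 breaks, all in the same step. Along the remaining carbon chain, C9-C1 rises to a double bond, C1-C6 drops to a single bond, and C7-C6 rises to a double bond. At the saddle point the reacting atoms form a ring of six atoms: C2, C7, C6, C1, C9 and H9.

One molecule gives two. C2 leaves as methane, with H9 as its fourth hydrogen. The other product is a ketenimine: C7 now stands between two double bonds, one to C6 and one to nitrogen, and C9 is a methylene end on C1.

Electronic energies in the gas phase, barriers from the minimum at the reactant end of the path; both levels on geometries from B3LYP-D3(BJ)/def2-SVP. From B3LYP/def2-SVP to B3LYP-D3(BJ)/def2-SVP this step's barrier goes from 83.3 kcal/mol to 82.7 kcal/mol: by -0.6 kcal/mol. The 30 steps of its class computed alike show -1.1 kcal/mol in the median for that change, eight of ten between -1.5 kcal/mol and -0.6 kcal/mol: this step lies at the upper edge of that span. A next step of this class computed alike: its barrier at B3LYP/def2-SVP plus the class's median, give or take 0.5 kcal/mol, is what to expect at B3LYP-D3(BJ)/def2-SVP: it held in eight of ten or more of these steps. This step's own sum, 82.2 kcal/mol, misses its barrier at B3LYP-D3(BJ)/def2-SVP by 0.5 kcal/mol: within the allowance; taken as it is, the barrier at B3LYP/def2-SVP misses that at B3LYP-D3(BJ)/def2-SVP by 0.6 kcal/mol; this step is itself among the 30 steps counted.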